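`C/[C:6](=[CH:3]\N)[CH2:2][OH:4]`

An amino group on C3, a hydroxyl group on C2 and a methyl group on C6 mark the reactant of the reaction `C/[C:6](=[CH:3]\N)[CH2:2][OH:4]>>C[C:6]([CH:3](N)[OH:4])=[CH2:2]`. The bonds that change in this step: a carbon-oxygen bond forms, a carbon-oxygen bond breaks, a carbon-carbon single bond becomes a double bond and a carbon-carbon double bond becomes a single bond; the members of its class, steps that start from one molecule, drawn from two public data sets and recomputed here, share this pattern. Membership goes by the changing bonds and by which of them share an atom, not by what else the molecule bears; the largest member has 10 non-hydrogen atoms. The reactant is a neutral open-chain molecule built on the three carbons C3, C6 and C2. C6 lies between the other two: a double bond joins it to C3, a single bond joins it to C2, and it bears the methyl group. C3 carries one hydrogen and the amino nitrogen, which has two hydrogens of its own and is bonded directly to this double-bond carbon. C2 is a methylene carbon that carries the hydroxyl oxygen O4, and it separates O4 from the double bond. The two heteroatoms therefore stand on different carbons in the reactant, with C6 between those carbons. O4 changes its carbon partner: C2-O4 breaks and C3-O4 forms. In the same step C6-C3 drops to a single bond and C2-C6 rises to a double bond. At the saddle point the reacting atoms C3, O4, C2 and C6 form a ring of four atoms. New in the product is a terminal methylene end at C2, and C3, now a saturated carbon, bears the amino nitrogen and the hydroxyl oxygen O4 on one centre. B3LYP-D3(BJ)/def2-SVP, gas phase, for energies, geometries and harmonic frequencies alike; in this class one molecule passes through the saddle point, and both barriers count from the minimum at the reactant end of the path. The energy that vibrations keep at absolute zero, the zero-point energy, differs between starting point and saddle point: that difference is added to the electronic barrier. This step's barrier goes from 58.5 kcal/mol in electronic energy to 55.9 kcal/mol with zero-point energy: by -2.6 kcal/mol. -2.5 kcal/mol is the median correction over 284 of the class's steps, and -3.2 kcal/mol to -1.6 kcal/mol holds four in five of them; the step told here lies inside that range. A margin of 0.9 kcal/mol around the electronic barrier less 2.5 kcal/mol took in at least four in five of these steps: keep it for a further step. Here: 56.0 kcal/mol with the median correction, 55.9 kcal/mol by the calculation: 0.1 kcal/mol apart, inside the margin.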